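Reading the drawing first. The diazo compound `[N-:5]=[N+:1]=[CH:9]c1ccc(Cl)cc1` has a chlorophenyl ring on C9, and the chain N1, then N5, runs out from that carbon. The alkyne `[CH:2]#[C:6]C1OCCO1` has a hydrogen on C2 and the 1,3-dioxolan-2-yl group on C6: a saturated ring of five atoms, joined to C6 through the carbon between its two oxygens. The other member keeps the same diazo compound and takes `[CH:2]#[C:6]c1ccncc1` as its alkyne: again a hydrogen on C2, but now the 4-pyridyl group on C6, a ring of six atoms with one nitrogen, joined through the carbon opposite that nitrogen.

The whole step for the first member, atoms labelled: `Clc1ccc([CH:9]=[N+:1]=[N-:5])cc1.C1COC([C:6]#[CH:2])O1>>Clc1ccc([C@H:9]2[N:1]=[N:5][CH:2]=[C:6]2C2OCCO2)cc1`. C9-C6 and N5-C2 form, and a ring of five atoms closes through C9, N1, N5, C2 and C6. C9-N1 drops to a single bond, and C2-C6 drops from a triple to a double bond. The swapped group sits on C6, an atom that gains a bond. C2, the carbon of the other new bond, is the neighbour of C6.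

Open questions for these notes. What does the swap do to the barrier? Does C9-C6, the bond at the changed atom, respond differently from N5-C2? What happens to the charge on C6? Where does each member end?

Energies first. The setting, unless another is named: electronic energy, ωB97M-V/def2-TZVP//B3LYP-D3(BJ)/def2-SVP, the gas phase, with a barrier measured from the complex of the two partners. In the calculation, going from the 4-pyridyl member to the 1,3-dioxolan-2-yl member lowers the barrier in electronic energy above the complex of the two partners at ωB97M-V/def2-TZVP//B3LYP-D3(BJ)/def2-SVP in the gas phase by 3.7 kcal/mol, from 21.6 kcal/mol to 17.9 kcal/mol.

Now the two transition states, one member at a time. The charges are IAO charges and the bond orders are of Wiberg's kind, in the IAO basis, at B3LYP-D3(BJ)/def2-SVP. The bond to ask about is C9-C6, then N5-C2, and the question is how they stand against each other. For the 1,3-dioxolan-2-yl member, C9-C6 and N5-C2 are about equally far along at the transition state of the 1,3-dioxolan-2-yl member. For the 4-pyridyl member, N5-C2 and C9-C6 are about equally far along at the transition state of the 4-pyridyl member. And where on the path do these saddle points sit? Computed, the transition state is early in both members. Setting the members side by side on the other measures of the saddle point, the two members are about the same in the mean share of their change in bond order that the two forming bonds have made, the charge on C9, the charge on N5, the charge on C2 and the synchronicity, all at the transition state.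

Now C6, the atom that carries the swapped group. The charge on C6 at the transition state of the 1,3-dioxolan-2-yl member, -0.10 e, is more negative than that at the transition state of the 4-pyridyl member, -0.06 e.

Then the end of the path, with the ring closed and the group still on C6. The reaction energy in electronic energy between the minima at the two ends of the path at ωB97M-V/def2-TZVP//B3LYP-D3(BJ)/def2-SVP in the gas phase for the 1,3-dioxolan-2-yl member, -50.8 kcal/mol, is lower than that for the 4-pyridyl member, -45.5 kcal/mol.

One more look at the barriers, this time from the method used for the geometries. The 1,3-dioxolan-2-yl member has a barrier for the 1,3-dioxolan-2-yl member of 16.1 kcal/mol in electronic energy above the complex of the two partners at B3LYP-D3(BJ)/def2-SVP in the gas phase. The 4-pyridyl member shows a barrier for the 4-pyridyl member of 19.9 kcal/mol in electronic energy above the complex of the two partners at B3LYP-D3(BJ)/def2-SVP in the gas phase.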